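`C=[N:7][NH:3][C:1](N)=[O:6]`

Question: how high is the barrier for the shift of the imine nitrogen N7 from N3 to O6 in `C=[N:7][NH:3][C:1](N)=[O:6]`, and what does each level of theory give for it?

Answer. One bond has to be made and one has to be broken: O6-N7 forms and N7-N3 breaks. With the labels in place the reaction is `C=[N:7][NH:3][C:1](N)=[O:6]>>[H]/[N:3]=[C:1](\N)[O:6][N:7]=C`. In the reactant `C=[N:7][NH:3][C:1](N)=[O:6]`, N7 is bonded to N3, N3 is bonded to the carbonyl carbon C1, and C1 carries O6 by a double bond and an amino group by a single bond. In the product `[H]/[N:3]=[C:1](\N)[O:6][N:7]=C`, N7 is bonded to O6. Along the way C1-N3 rises to a double bond, and C1-O6 drops to a single bond. N3 keeps its hydrogen throughout, and the methylene group on N7 and the amino group on C1 stay as drawn.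

The atoms N7, N3, C1 and O6 are linked in a chain in the reactant, and N7 has to reach the other end of that chain. At the saddle point the reacting atoms form a ring of four atoms.

What does this passage cost, and where does the product stand against the reactant? How does the barrier differ between the levels applied to these structures? A convention comes before any energy: the level is B3LYP-D3(BJ)/def2-SVP in the gas phase and the energies are given in electronic energy, unless something else is named; a barrier is counted from the minimum at the reactant end of the path.

For the level of the geometries themselves, the calculation finds a 78.6 kcal/mol barrier in electronic energy above the minimum at the reactant end of the path at B3LYP-D3(BJ)/def2-SVP in the gas phase. The product side is described by a reaction energy in electronic energy between the minima at the two ends of the path at B3LYP-D3(BJ)/def2-SVP in the gas phase that comes to 36.1 kcal/mol.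

Next come single points on the optimised saddle point and minima. The level whose name lacks only the dispersion correction yields a 78.6 kcal/mol barrier in electronic energy above the minimum at the reactant end of the path at B3LYP/def2-SVP//B3LYP-D3(BJ)/def2-SVP in the gas phase. As for the shift, in electronic energy in the gas phase, the change from B3LYP-D3(BJ)/def2-SVP to B3LYP/def2-SVP//B3LYP-D3(BJ)/def2-SVP moves the barrier, counted from the minimum at the reactant end of the path, by 0.0 kcal/mol, which counts as about the same. The same level has a reaction energy in electronic energy between the minima at the two ends of the path at B3LYP/def2-SVP//B3LYP-D3(BJ)/def2-SVP in the gas phase that comes to 35.4 kcal/mol.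

The remaining level has another functional and another basis set in its name. Here the computed result is an 80.5 kcal/mol barrier in electronic energy above the minimum at the reactant end of the path at ωB97M-V/def2-TZVP//B3LYP-D3(BJ)/def2-SVP in the gas phase. It goes with a reaction energy in electronic energy between the minima at the two ends of the path at ωB97M-V/def2-TZVP//B3LYP-D3(BJ)/def2-SVP in the gas phase that comes to 32.1 kcal/mol. Against the level of the geometries, in electronic energy in the gas phase, the change from B3LYP-D3(BJ)/def2-SVP to ωB97M-V/def2-TZVP//B3LYP-D3(BJ)/def2-SVP raises the barrier, counted from the minimum at the reactant end of the path, by 1.9 kcal/mol.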